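What the forecaster could see in this case was limited to the structures, the bonds that change, the level of theory and the medium. It had no number of the calculation, neither an energy nor a length nor a bond order.

The step under discussion is drawn as `COC(=O)[C@@:11]12[CH:3]=[CH:8][C@@H:9]([C:2](=O)[O:1]1)[C:5](C(C)=O)=[CH:4]2>>COC(=O)[c:11]1[cH:3][cH:8][cH:9][c:5](C(C)=O)[cH:4]1.O=[C:2]=[O:1]`. As drawn, from left to right, this step is a retro-Diels-Alder loss of carbon dioxide from the bicyclic adduct of a 2-pyrone and an alkyne. Read from the left, the reactant is a six-membered carbon ring of C11, C3, C8, C9, C5 and C4, spanned between C11 and C9 by a two-atom bridge of O1 and C2. C2 also bears a carbonyl oxygen. C11 carries the methyl ester group, and C5 carries the acetyl group. The ring holds two double bonds as drawn, C8-C3 and C5-C4. The two bonds to the bridge, C9-C2 and C11-O1, are the ones that break. On the right, the six ring carbons make up a benzene ring that keeps both substituents, and the bridge leaves as carbon dioxide.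

From these drawings the forecaster reasoned that the step has a strong driving force, from the new benzene ring and the release of a very stable small molecule. A step so strongly driven should have an early transition state, with both breaking bonds only moderately stretched. The forecaster argued that the two bonds should break unequally. The forecaster expected the carbon-oxygen bond to be the weaker one. It expected support at both ends of that bond, from the ester group on C11 and the lone pairs on O1. It thought C9-C2 the stronger bond, and it expected that bond to lengthen as C2 takes up the linear geometry of carbon dioxide. The forecaster concluded that C11-O1 should be the shorter of the two at the transition state, because the carbon-carbon bond starts longer. For the barrier, the forecaster judged the path to be allowed and low in energy. It expected mild electron withdrawal by the acetyl and ester groups to temper the stabilization of the new ring slightly. The forecaster concluded with one figure for the barrier and one length for each of the two bonds.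

In the calculation, the path has a single stage, and its saddle point has a single imaginary frequency of 579i cm-1. Energies are given in electronic energy at ωB97M-V/def2-TZVP//B3LYP-D3(BJ)/def2-SVP in the gas phase, unless something else is named, and a barrier is counted from the minimum at the reactant end of the path. Across the step as a whole the calculation sets a reaction energy of -53.2 kcal/mol in electronic energy between the minima at the two ends of the path at ωB97M-V/def2-TZVP//B3LYP-D3(BJ)/def2-SVP in the gas phase. The energy of the saddle point then comes in as a barrier of 19.1 kcal/mol in electronic energy above the minimum at the reactant end of the path at ωB97M-V/def2-TZVP//B3LYP-D3(BJ)/def2-SVP in the gas phase. The blind forecast of 24.0 kcal/mol for the barrier in electronic energy above the minimum at the reactant end of the path at ωB97M-V/def2-TZVP//B3LYP-D3(BJ)/def2-SVP in the gas phase came out 4.9 kcal/mol too high.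

The geometry of the saddle point is the next question, and the carbon-carbon bond opens it. The optimised structures have C9-C2 at 1.55 Å at the reactant end of the path and C9-C2 at 1.72 Å at the transition state. The forecast of 2.20 Å for C9-C2 came out 0.48 Å too long. The carbon-oxygen bond is the other half of the question. The same pair of structures holds C11-O1 at 1.47 Å at the reactant end of the path and C11-O1 at 1.91 Å at the transition state. The forecast of 2.05 Å for C11-O1 came out 0.14 Å too long, which counts as a hit. The forecast that C11-O1 would be the shorter of the two bonds at the transition state does not hold: it is the longer.

The lengths have a companion measure, and the bond orders are of Wiberg's kind, in the IAO basis and the charges are IAO charges, at B3LYP-D3(BJ)/def2-SVP. The ring is the place to start. Of the ring bonds drawn single, those at C9 carry a bond order of 1.10 for C9-C8 at the transition state and a bond order of 1.06 for C9-C5. Those at C11 carry a bond order of 1.15 for C3-C11 and a bond order of 1.14 for C11-C4. The ring bonds drawn double stand at a bond order of 1.71 for C8-C3 and a bond order of 1.66 for C5-C4. In the bridge, O1-C2 rises to a double bond in carbon dioxide. The saddle point holds a bond order of 1.36 for O1-C2.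

There remain the two breaking bonds themselves. The bond order of C9-C2 at the transition state, 0.68, is larger than that of C11-O1, 0.46. Their motion at the saddle point can be read from the imaginary mode: C9-C2 makes up 45% of the stretching of the two breaking bonds in the imaginary mode, and C11-O1 makes up 55% of the stretching of the two breaking bonds in the imaginary mode. Along the path C9-C2 lags behind C11-O1. In terms of progress, C9-C2 has covered 26% of the way to its product bond order at the transition state, and C11-O1 has covered 49% of the way to its product bond order. On average the two breaking bonds stand at 37% of their change in bond order. The blind forecast that the transition state would be early holds: the transition state is early.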